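`O=[C:6]1[C@@H:3]2[C:8](c3ccccc3)=[CH:4][C@H:10]([O:2]1)[CH:1]=[C:5]2CO>>O=[C:6]=[O:2].OC[c:5]1[cH:3][c:8](-c2ccccc2)[cH:4][cH:10][cH:1]1`

`O=[C:6]1[C@H:3]2[C:8](c3ccccc3)=[CH:4][C@@H:10]([O:2]1)[CH:1]=[C:5]2C(F)(F)F>>O=[C:6]=[O:2].FC(F)(F)[c:5]1[cH:3][c:8](-c2ccccc2)[cH:4][cH:10][cH:1]1`

The pair shown is made of two reactions of a single class: from left to right as drawn, a retro-Diels-Alder loss of carbon dioxide from the bicyclic adduct of a 2-pyrone and an alkyne each time.

Both left-hand sides share one bicyclic frame: a carbon ring of C3, C8, C4, C10, C1 and C5, with double bonds drawn at C8-C4 and C5-C1, a phenyl group on C8, and a bridge of C6 and O2 spanning C3 and C10. C6 carries a carbonyl oxygen. Each right-hand side holds two separate molecules: carbon dioxide, made of C6, O2 and that carbonyl oxygen, and a substituted biphenyl, whose new benzene ring is made of the six ring carbons of the frame.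

In both reactions two bonds break: C3-C6 and C10-O2. No two atoms are joined on the right that are not already joined on the left. O2-C6 rises to a double bond. C3-C8, C3-C5, C4-C10 and C10-C1 gain double-bond character in the benzene ring, and C8-C4 and C5-C1 are ring bonds of that same benzene ring.

The one group that changes is the group on C5: hydroxymethyl in the hydroxymethyl member, trifluoromethyl in the trifluoromethyl member. On the left, C5 loses no bond of its own, but it is an end of C3-C5 and C5-C1. It stands next to C3, which loses C6, and C1 lies between it and C10, which loses O2. On the right, the group stands on C5 of the benzene ring, between C3 and C1.

For both members the reaction energy is taken between the separate, relaxed molecules of the two sides, right-hand side less left-hand side; reactants and products keep their gas-phase structures, and the solvent model is applied to these in a single-point calculation; the reaction energies compared are electronic ones, from the single level B3LYP-D3(BJ)/def2-SVP; a difference of 1.0 kcal/mol or less is too close to call; above that, the lower reaction energy is the more negative or less positive one.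

The hydroxymethyl member's reaction energy in the gas phase amounts to -43.0 kcal/mol, the trifluoromethyl member's to -46.6 kcal/mol; the difference comes to 3.6 kcal/mol, and the lower value belongs to the trifluoromethyl member.

The hydroxymethyl member has a reaction energy of -40.0 kcal/mol in a conductor-like polarizable continuum model of acetonitrile, the trifluoromethyl member one of -43.5 kcal/mol; the two differ by 3.5 kcal/mol, with the trifluoromethyl member the lower.

Subtracting the hydroxymethyl member's reaction energy from the trifluoromethyl member's gives the energy of a formal exchange: the trifluoromethyl member's reaction forwards, the hydroxymethyl member's backwards.

On going from the gas phase to the conductor-like model of acetonitrile the reaction energy of the hydroxymethyl member shifts by +3.0 kcal/mol, the one of the trifluoromethyl member by +3.1 kcal/mol; that takes the difference from -3.6 kcal/mol to -3.5 kcal/mol: a change of 0.1 kcal/mol.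

For this class the count runs over 326 pairs, which draw on 245 reactions: by size, reaction energies shift by 3.1 kcal/mol in the median and differences change by 0.3 kcal/mol; eight in ten differences change by no more than 0.5 kcal/mol; ranking is possible in the gas phase for 247 pairs: in the conductor-like model of acetonitrile the ranking comes out the same in 234, opposite in none, too close to call in 13; this pair was itself counted.

On a further pair from this class, take the difference as it stands in the gas phase and use that value in the conductor-like model of acetonitrile: eight pairs out of ten stay within 0.5 kcal/mol; the ranking is kept in 234 of 247 ranked pairs; the 0.3 kcal/mol of a difference compares with 3.1 kcal/mol for a reaction energy on its own: at least double; the accuracy of the continuum model is not what these counts test.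

This pair: a change of 0.1 kcal/mol in the difference, within the 0.5 kcal/mol that covers eight pairs in ten; the trifluoromethyl member stays the lower member, in the gas phase and in the conductor-like model of acetonitrile.

How often such an estimate holds was counted on some computed cases of the class; for further cases it may hold less often.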